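`CC(C)(C)[C:1](=[O:9])[SiH3:2]>>CC(C)(C)[C:1][O:9][SiH3:2]`

`Clc1ccc([C:1](=[O:9])[SiH3:2])cc1>>Clc1ccc([C:1][O:9][SiH3:2])cc1`

As drawn, from left to right, either reaction is a 1,2-shift of silicon from carbon to oxygen in an acylsilane.

The single change between the two structures is the group on C1: a tert-butyl group in the tert-butyl member, a 4-chlorophenyl group in the 4-chlorophenyl member. The remainder of the two reactants is drawn alike. Each has a carbonyl carbon, C1, double-bonded to O9 and single-bonded to Si2, a silicon atom that carries three hydrogens. In the tert-butyl member, C1 is attached to a quaternary carbon bearing three methyl groups. In the 4-chlorophenyl member, C1 is attached to a carbon of a benzene ring, and the chlorine stands on the ring carbon opposite that point of attachment. In both reactions, Si2-O9 forms and Si2-C1 breaks, while C1-O9 drops to a single bond. The changed group sits directly on C1, the carbon end of the breaking bond Si2-C1, and its own bond to C1 is drawn unchanged on both sides. Each product is a carbene, drawn with C1 bonded to two atoms: O9 and the carbon of the changed group. O9 now links C1 to Si2, and the silicon keeps its three hydrogens.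

No structure is optimised anew for the other kind of energy: geometries and harmonic frequencies are those of B3LYP-D3(BJ)/def2-SVP; no lower barrier is named where the two lie within 1.0 kcal/mol; a barrier means, for both members, the height above the reactant at its lowest located minimum; the level and the medium stay the same throughout: B3LYP-D3(BJ)/def2-SVP, in the gas phase; zero-point-corrected means that the zero-point energy of the harmonic vibrations is added to the electronic energy.

In electronic energy the calculation gives 37.7 kcal/mol for the tert-butyl member and 34.9 kcal/mol for the 4-chlorophenyl member, a gap of 2.8 kcal/mol with the 4-chlorophenyl member as the lower.

In the zero-point-corrected energy the barrier is 37.1 kcal/mol for the tert-butyl member and 34.6 kcal/mol for the 4-chlorophenyl member; the gap is 2.5 kcal/mol, and the lower barrier is the 4-chlorophenyl member's.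

Going from electronic energy to the zero-point-corrected energy, the barrier of the tert-butyl member moves by -0.6 kcal/mol, that of the 4-chlorophenyl member by -0.3 kcal/mol; with its sign, as the 4-chlorophenyl member's barrier less the tert-butyl member's, the gap reads -2.8 kcal/mol and then -2.5 kcal/mol: a move of 0.3 kcal/mol.

Among 98 counted pairs that 80 reactions of the class form, by size, the median move is 1.0 kcal/mol for a barrier and 0.1 kcal/mol for a gap, and eight gaps of ten move by 0.2 kcal/mol or less; among the 60 pairs with a called gap in electronic energy the order is the same in the zero-point-corrected energy for 59, the other way round for none and too close to call for 1; this pair is one of those counted.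

As for a further pair of this class, what the gap is in electronic energy serves as the estimate in the zero-point-corrected energy, and eight of ten stay within 0.2 kcal/mol of that; the barriers themselves move at least twice as far: 1.0 kcal/mol in the median against 0.1 kcal/mol; none of these numbers says how accurate the harmonic treatment is.

For this pair the gap's move is 0.3 kcal/mol: beyond the 0.2 kcal/mol that covers eight cases of ten; the pair's order holds: the 4-chlorophenyl member has the lower barrier in electronic energy and in the zero-point-corrected energy.

How often such an estimate holds was counted on some computed cases of the class; for further cases it may hold less often.

Outside that comparison, on the same geometries, the more reliable ωB97M-V/def2-TZVP gives electronic barriers of 30.2 kcal/mol for the tert-butyl member and 28.2 kcal/mol for the 4-chlorophenyl member.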